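Take the labelled step and read it from the left: `O=[C:1]([CH:3]=[N+:8]=[N-:7])[CH2:6]Cc1c(F)c(F)c(F)c(F)c1F>>[N:7]#[N:8].O=[C:1]=[CH:3][CH2:6]Cc1c(F)c(F)c(F)c(F)c1F`. What sits on the reacting atoms? C1 is a carbonyl carbon: it bears the oxygen and is bonded to C3 and to C6. C3 is the diazo carbon, with one hydrogen and with N8 on it; N8 carries a formal plus charge, and the terminal N7 a formal minus charge. C6 is a methylene carbon. Beyond it stands a second methylene, unlabelled, and that one carries a six-membered pentafluorophenyl ring, with fluorine on each of the five ring carbons that do not bear the chain.

As drawn, from left to right, this step is a Wolff rearrangement.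

So what changes between these atoms? Two bonds break and one forms. C3-N8 breaks, and N7 and N8 leave as a free dinitrogen molecule, joined by a triple bond. C6-C1 breaks as well. C6-C3 forms, a new bond that puts the methylene carbon on the former diazo carbon. And what of the rest of the molecule? The carbonyl oxygen stays on C1, and neither the second methylene nor the fluorinated ring has a bond among those that change. What is new in the organic product, the ketene `O=[C:1]=[CH:3][CH2:6]Cc1c(F)c(F)c(F)c(F)c1F`? C1-C3 rises to a double bond, and C1 now bears the oxygen and C3 alone, doubly bonded to each, while C3 bears its hydrogen and C6. Both formal charges are gone on the right.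

On geometries from B3LYP-D3(BJ)/def2-SVP throughout: electronic energies in the gas phase, with barriers from the reactant at its lowest located minimum. From M06-2X/def2-TZVP to ωB97M-V/def2-TZVP this step's barrier goes from 38.7 kcal/mol to 34.6 kcal/mol: by -4.1 kcal/mol. Over 101 steps of the class, computed alike, that change has a median of -4.0 kcal/mol; its middle eight tenths run from -4.3 kcal/mol to -3.7 kcal/mol: this step lies inside that span. In eight of ten or more of these steps the class's median, added to the barrier at M06-2X/def2-TZVP, gave the barrier at ωB97M-V/def2-TZVP to within 0.3 kcal/mol: on a next step of the class computed alike allow for that much. On this step itself 38.7 kcal/mol with the median added gives 34.7 kcal/mol, 0.1 kcal/mol from the 34.6 kcal/mol at ωB97M-V/def2-TZVP: within that allowance; taken as it is, the barrier at M06-2X/def2-TZVP misses that at ωB97M-V/def2-TZVP by 4.1 kcal/mol; this step is one of the 101 steps counted.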